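`C=[CH:9][NH:6][C:2](=O)[NH2:4]`

Four atoms make up the ring in which the bonds change: C2, N4, C9 and N6. In the reactant `C=[CH:9][NH:6][C:2](=O)[NH2:4]` three of its sides are bonds as drawn. N6 holds the vinyl carbon C9 on one hand and the carbonyl carbon C2 on the other, and C2 carries the amino nitrogen N4. The fourth side, between N4 and C9, is open.

What has to change to reach `O=[C:2]=[NH:6]` and `C=[CH:9][NH2:4]`? N4-C9 forms. N6-C9 breaks, and C2-N4 breaks. N6-C2 rises to a double bond. The amino nitrogen thus takes the place of N6 on the vinyl carbon, and N6 stays with the carbonyl group.

What sits next to the reacting atoms? C9 is one end of a carbon-carbon double bond and bears one hydrogen. C2 bears the carbonyl oxygen. N4 carries two hydrogens and N6 one, in the reactant as in the products, so no hydrogen changes its place.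

The RGD1 data set gives the saddle point and the energies: electronic energies at B3LYP-D3/TZVP in the gas phase, each side as the set optimised it, each molecule on its own. Ours, on the set's geometries, are the bond orders (Wiberg, IAO basis) and the IAO charges, at B3LYP-D3(BJ)/def2-SVP. The set assigned the saddle point to this reaction with a trained classifier, and it reports no path followed from it at a DFT level.

How long are the three sides of the ring that form or break? The optimised saddle point shows lengths of 1.69 Å for N4-C9 and 1.76 Å for N6-C9 and 1.55 Å for C2-N4 at the transition state.

How do the two bonds at C9 compare there? In the calculation, N6-C9 at the transition state, 1.76 Å, is longer than N4-C9, 1.69 Å.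

How far has each bond come? On the new bond to the vinyl carbon: N4-C9 stands at 57% of its change in bond order at the transition state. On the bond it replaces: N6-C9 stands at 48% of its change in bond order. On the bond from the carbonyl carbon to the amino nitrogen: C2-N4 stands at 25% of its change in bond order.

Which of the two bonds at N4 has changed further? N4-C9 is further along than C2-N4 at the transition state.

What has become of the side of the ring that is kept? The computed structure has an N6-C2 bond order of 1.40 at the transition state.

Does the saddle point look like the reactant or like the products? Across the ring, the three forming and breaking bonds have made 43% of their change in bond order on average at the transition state, and the saddle point is central.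

How evenly do the bonds share the change? The analysis yields a synchronicity of 0.79 at the transition state.

How high is the barrier? The four-membered ring comes with a barrier above the reactant that comes to 74.8 kcal/mol.

How do the two sides compare in energy? The set's energies give a reaction energy that comes to 20.5 kcal/mol.

And the way back? The back reaction meets a 54.3 kcal/mol reverse barrier above the separate products.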